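`COC(=O)[c:2]1[n:10][n:11][cH:7][n:4][n:5]1.COC[C:6]#[C:9]C`

Let us start with what the drawing puts on the reacting atoms. C2 carries the ester group, and C7, at the opposite corner of the ring, carries only a hydrogen. On the alkyne, C9 carries a methyl group and C6 a methoxymethyl group. The ring has six atoms, four of them nitrogen. We write the step out on the board: `COC(=O)[c:2]1[n:10][n:11][cH:7][n:4][n:5]1.COC[C:6]#[C:9]C>>COC[C:6]1=[C:9](C)[C@@:2]2(C(=O)OC)[N:10]=[N:11][C@@H:7]1[N:4]=[N:5]2`. As drawn, from left to right, this step is a Diels-Alder reaction of an azine with an alkyne. Reading the two sides against each other, C2-C9 is a new bond and C7-C6 is a new bond, in the same step, and C9-C6 drops to a double bond. N10-N11 and N5-N4 each rise to a double bond.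

From the structures one would expect the ring nitrogens and the ester group on C2 to make the ring a good acceptor of electrons from the alkyne. The forecaster judged that the ester group should help and that the two substituents on the alkyne should slow the reaction. The forecaster reasoned that the alkyne carbon C6 could reach C7 closely, while the ester group should shield C2. It reasoned that C7-C6 should then change before C2-C9. The forecaster pictured a single concerted event, with one saddle and one continuous stage on the way to the bicyclic adduct. The forecaster argued that two new sigma bonds for two lost pi bonds should make the step strongly exothermic, and that such a step should have an early transition state.

We now walk the path, and one convention comes along: unless something else is named, an energy here is an electronic energy at B3LYP-D3(BJ)/def2-SVP in the gas phase and a barrier is counted from the complex of the two partners. For the bonds, the bond orders are of Wiberg's kind, in the IAO basis. We put the pointer on C2-C9 and C7-C6: 1% of the way along the stretch of the path in which the bonds change, the electronic energy at B3LYP-D3(BJ)/def2-SVP in the gas phase lies 13.3 kcal/mol above the complex of the two partners; C2-C9 measures 2.78 Å (bond order 0.04), C7-C6 measures 2.58 Å (0.07).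

Where does the transition state lie? 40% of the stretch of the path in which the bonds change lies before the transition state. The climb to that saddle comes out as a barrier of 22.6 kcal/mol at ωB97M-V/def2-TZVP//B3LYP-D3(BJ)/def2-SVP in the gas phase, in electronic energy, above the complex of the two partners, next to a barrier of 20.8 kcal/mol at B3LYP-D3(BJ)/def2-SVP in the gas phase, in electronic energy, above the complex of the two partners. The blind forecast of 20.0 kcal/mol for the barrier in electronic energy above the complex of the two partners at B3LYP-D3(BJ)/def2-SVP in the gas phase was 0.8 kcal/mol too low, which counts as a hit. The blind forecast that the transition state would be early holds: the two forming bonds have made 29% of their change in bond order at the transition state, on average: by that measure (under 40% early, over 60% late) it is early; where it lies on the way, in per cent of the stretch, is another measure.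

Do C7-C6 and C2-C9 change together or one after the other? C7-C6 has made half of its change by 49% of the stretch of the path in which the bonds change, and C2-C9 has made half of its change by 63% of that stretch. The blind forecast that C7-C6 would change before C2-C9 along the path has the numbers leaning its way: they put C7-C6 ahead, though not by enough on every measure for a firm call. As for the profile as a whole, the forecast that the path would run in one stage holds: the path runs in one stage.

Then we mark C2-C9 and C7-C6 again: 76% of the way along the stretch of the path in which the bonds change, the electronic energy at B3LYP-D3(BJ)/def2-SVP in the gas phase lies 0.1 kcal/mol above the complex of the two partners; C2-C9 measures 1.95 Å (bond order 0.68), C7-C6 measures 1.61 Å (0.87). The point at 76% of that stretch is not the path's end: its energy stands 30.0 kcal/mol above the minimum at the product end of the path. The step has a -29.9 kcal/mol reaction energy at B3LYP-D3(BJ)/def2-SVP in the gas phase, in electronic energy, between the minima at the two ends of the path.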